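`COC(=O)c1ccc([C@H:7]2[CH:6]=[CH:2][O:1]2)cc1`

How long is the breaking O1-C7 bond at the saddle point when this ring opens, and how high is the barrier to opening?

The step as drawn is `COC(=O)c1ccc([C@H:7]2[CH:6]=[CH:2][O:1]2)cc1>>COC(=O)c1ccc(/[CH:7]=[CH:6]/[CH:2]=[O:1])cc1`. As drawn, from left to right, this step is a four-electron ring opening of a 2H-oxete.

The reactant carries a four-membered ring with one oxygen atom. O1 is joined to C2 and C7, C2 is joined by the drawn double bond to C6, and C6 is joined to C7. C7 also bears one hydrogen and a benzene ring, and the ester group stands para to it on that benzene ring. In the product the chain runs from C7 through C6 and C2 to O1, with the same benzene ring on C7. One bond breaks: O1-C7. O1-C2 rises to a double bond, C6-C7 rises to a double bond, and C2-C6 drops to a single bond.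

Charges are IAO charges and bond orders are Wiberg bond orders in the IAO basis, at B3LYP-D3(BJ)/def2-SVP.

Several things are open. How long has O1-C7 become at the saddle point? How far have the four bonds moved there? Does charge gather on one atom of the breaking bond? Does the change pass through an intermediate?

For the breaking bond, the computed structures have an O1-C7 distance of 1.47 Å at the reactant end of the path and an O1-C7 distance of 1.97 Å at the transition state. The same bond stands at a bond order of 0.51 for O1-C7, and O1-C7 has covered 48% of the way to its product bond order. For the three bonds that change order, the saddle point has a bond order of 1.35 for O1-C2, a bond order of 1.18 for C6-C7 and a bond order of 1.55 for C2-C6. At the oxygen of the breaking bond the calculation has a charge of -0.37 e on O1 at the reactant end of the path and a charge of -0.43 e on O1 at the transition state. At its carbon there are a charge of 0.11 e on C7 at the reactant end of the path and a charge of 0.08 e on C7 at the transition state. The transition state is central, and the path runs in one stage.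

How high, then, is the climb? What follows is free energy (low modes after Grimme, 1 M) at ωB97M-V/def2-TZVP on geometries from B3LYP-D3(BJ)/def2-SVP in the gas phase wherever nothing else is named, with each barrier counted from the minimum at the reactant end of the path. The ring opening needs a barrier of 20.4 kcal/mol in free energy (low modes after Grimme, 1 M) above the minimum at the reactant end of the path at ωB97M-V/def2-TZVP//B3LYP-D3(BJ)/def2-SVP in the gas phase. Where does the step end? For the step as a whole the calculation has a reaction energy in free energy (low modes after Grimme, 1 M) between the minima at the two ends of the path at ωB97M-V/def2-TZVP//B3LYP-D3(BJ)/def2-SVP in the gas phase that comes to -27.5 kcal/mol.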